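`CO[C:4]1=[CH:2][CH:9]=[CH:8]C1.FC(F)(F)[CH:3]=[O:5]>>CO[C@:4]12C[C@H:8]([CH:9]=[CH:2]1)[C@@H:3](C(F)(F)F)[O:5]2`

`CO[C:4]1=[CH:2][CH:9]=[CH:8]C1.C[CH:3]=[O:5]>>CO[C@@:4]12C[C@@H:8]([CH:9]=[CH:2]1)[C@H:3](C)[O:5]2`

Each of the two reactions drawn here, read from left to right, is a hetero-Diels-Alder reaction of a diene with a heterodienophile.

Both the trifluoromethyl member and the methyl member start from the same diene, a five-membered carbon ring with a methoxy group on C4. The diene unit runs through C4, C2, C9 and C8, with C4 and C8 as its termini, and an unlabelled methylene carbon closes the ring between them. The partner in each reaction is an aldehyde with its carbonyl group at C3 and O5: trifluoroacetaldehyde in the trifluoromethyl member, acetaldehyde in the methyl member. The same two bonds form in both reactions. C8-C3 joins one diene terminus to the carbonyl carbon, and C4-O5 joins the methoxy-bearing terminus to the carbonyl oxygen. No bond breaks as drawn. C3-O5, C2-C4 and C8-C9 each become single bonds, and C9-C2 rises to a double bond. The one group that is changed stands directly on C3, an atom that gains a bond: trifluoromethyl in one member, methyl in the other. Each product is a bridged bicyclic ether. Its six-membered ring runs through C4, C2, C9, C8, C3 and O5, and the methylene carbon bridges C4 and C8. The methoxy group remains on C4, now a bridgehead bonded to O5.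

The geometries come from B3LYP-D3(BJ)/def2-SVP for both levels; for either member a barrier is the height above the separated molecules; which barrier is the lower is said only for gaps over 1.0 kcal/mol; the numbers compared are electronic energies in the gas phase. Each member's transition state is the exo one; the endo paths are not compared here. At M06-2X/def2-TZVP the barrier is 5.4 kcal/mol for the trifluoromethyl member and 17.6 kcal/mol for the methyl member; the trifluoromethyl member's is the lower by 12.2 kcal/mol. For the trifluoromethyl member the barrier at ωB97M-V/def2-TZVP is 4.9 kcal/mol, for the methyl member it is 16.6 kcal/mol; the gap is 11.7 kcal/mol, and the lower barrier is the trifluoromethyl member's. The trifluoromethyl member's barrier moves by -0.5 kcal/mol from M06-2X/def2-TZVP to ωB97M-V/def2-TZVP, the methyl member's by -1.0 kcal/mol; taken as the methyl member's barrier less the trifluoromethyl member's, the gap is +12.2 kcal/mol at M06-2X/def2-TZVP and +11.7 kcal/mol at ωB97M-V/def2-TZVP, a move of 0.5 kcal/mol. Across 527 counted pairs of 530 reactions in this class, the median size of a barrier's move is 0.5 kcal/mol, that of a gap's move 0.2 kcal/mol; 0.4 kcal/mol or less is the move of eight gaps in ten; where the gap is called at M06-2X/def2-TZVP, in 379 pairs, the order holds at ωB97M-V/def2-TZVP in 361, turns in none and is too close to call in 18; the count takes in this pair too. If a further pair of this class is in question, the gap at M06-2X/def2-TZVP stands for the gap at ωB97M-V/def2-TZVP, give or take 0.4 kcal/mol in eight cases of ten; a barrier by itself moves by 0.5 kcal/mol in the median, at least twice as far as a gap (0.2 kcal/mol); these numbers leave aside how near either level comes to the truth. For this pair the gap's move is 0.5 kcal/mol: beyond the 0.4 kcal/mol that covers eight cases of ten; and the order stands: the lower barrier is the trifluoromethyl member's at M06-2X/def2-TZVP and at ωB97M-V/def2-TZVP.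

How often such an estimate holds was counted on some computed cases of the class; for further cases it may hold less often.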